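Seeing `C[N:1]=[N+:6]=[N-:5].COc1cccc([C:3]#[CH:7])c1>>COc1cccc(-[c:3]2[n:5][n:6][n:1](C)[cH:7]2)c1`, the forecaster thought of two closed-shell molecules. It reasoned that their frontier orbital gap would be large. It expected the methoxyphenyl group on the alkyne to help a little by raising the alkyne orbital energy. The forecaster argued that methyl azide would be a poor dipole, and it expected a real cost in organizing the two molecules. The forecaster judged the height of the barrier above the weakly bound complex from these points.

What exactly is drawn? As drawn, from left to right, this step is a 1,3-dipolar cycloaddition of an azide to an alkyne. Partner A is `C[N:1]=[N+:6]=[N-:5]`, which bears N1, N5 and N6, and partner B is `[CH:7]#[C:3]c1cccc(OC)c1`, which bears C3 and C7. In partner A a methyl group stands on N1, N6 is the central nitrogen and N5 is the terminal one. In partner B, C7 carries the hydrogen of the alkyne and C3 carries the benzene ring, whose methoxy group stands meta to the alkyne. Two bonds form, N1-C7 and N5-C3. The product ring holds five atoms, three nitrogens and two carbons. In that ring the methyl group stands on N1 and the benzene ring on C3, with C7 between N1 and C3.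

How far apart should the reacting ends stand at the transition state? The forecaster expected C7 to be the open end of the alkyne. It expected the benzene ring to support a partial charge at C3. Both points should leave N1-C7 the shorter distance and N5-C3 the longer one.

What would the transition state look like? The forecaster judged the geometry to be neither reactant-like nor product-like, and it concluded that the transition state would be central.

Now the height of the barrier. The setting, unless another is named: free energy (harmonic, 1 M), PBE0-D3(BJ)/def2-TZVP//B3LYP-D3(BJ)/def2-SVP, the gas phase, with a barrier measured from the complex of the two partners. The calculation gives a barrier of 25.4 kcal/mol in free energy (harmonic, 1 M) above the complex of the two partners at PBE0-D3(BJ)/def2-TZVP//B3LYP-D3(BJ)/def2-SVP in the gas phase. The blind forecast of 28.0 kcal/mol for the barrier in free energy (harmonic, 1 M) above the complex of the two partners at PBE0-D3(BJ)/def2-TZVP//B3LYP-D3(BJ)/def2-SVP in the gas phase was 2.6 kcal/mol too high. The step as a whole comes with a reaction energy of -66.2 kcal/mol in free energy (harmonic, 1 M) between the minima at the two ends of the path at PBE0-D3(BJ)/def2-TZVP//B3LYP-D3(BJ)/def2-SVP in the gas phase. The path has a single stage.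

Next, the distances at the saddle point. The optimised structure has N1-C7 at 2.15 Å at the transition state. The forecast of 2.15 Å for N1-C7 was exactly right, which counts as a hit. On the other side of the forming ring stands N5-C3 at 2.28 Å. The forecast of 2.30 Å for N5-C3 was 0.02 Å too long, which counts as a hit. N1-C7 at the transition state, 2.15 Å, is shorter than N5-C3, 2.28 Å. For comparison, the finished ring has N1-C7 at 1.36 Å at the product end of the path and N5-C3 at 1.37 Å.

Where do the frontier orbitals of the two molecules lie? Partner A has the HOMO of partner A at -7.0 eV at B3LYP-D3(BJ)/def2-SVP and the LUMO of partner A at -0.8 eV at B3LYP-D3(BJ)/def2-SVP. Partner B has the HOMO of partner B at -6.2 eV at B3LYP-D3(BJ)/def2-SVP and the LUMO of partner B at -1.0 eV at B3LYP-D3(BJ)/def2-SVP. Pairing the orbitals across the two molecules, the gap from the HOMO of partner B to the LUMO of partner A at B3LYP-D3(BJ)/def2-SVP, 5.4 eV, is smaller than the gap from the HOMO of partner A to the LUMO of partner B at B3LYP-D3(BJ)/def2-SVP, 6.0 eV.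

How much charge has moved at the saddle point? By bond order is meant the Wiberg bond order in the IAO basis, by charge the IAO charge, at B3LYP-D3(BJ)/def2-SVP. The two molecules carry a net charge of 0.02 e on partner A at the transition state and a net charge of -0.02 e on partner B at the transition state. The methyl-bearing nitrogen shows -0.27 e on N1 at the reactant end of the path and -0.19 e on N1 at the transition state. The terminal nitrogen shows -0.22 e on N5 at the reactant end of the path and -0.17 e on N5 at the transition state.

The last question is how far the bonds have come. The new bonds show a bond order of 0.29 for N1-C7 and a bond order of 0.26 for N5-C3. Elsewhere in the forming ring stand a bond order of 1.46 for N1-N6, a bond order of 2.14 for N6-N5 and a bond order of 2.50 for C7-C3. N1-C7 has made 23% of its change in bond order, and N5-C3 has made 20% of its change in bond order. N1-C7 and N5-C3 are about equally far along at the transition state. On average the two forming bonds stand at 21% of their change in bond order at the transition state. The blind forecast that the transition state would be central does not hold: this is an early transition state.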